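`[BH3-:9][NH3+:8].C[C@H](c1ccc(Br)cc1)[CH:4]=[O:7]>>[BH2:9][NH2:8].C[C@H](c1ccc(Br)cc1)[CH2:4][OH:7]`

`[BH3-:9][NH3+:8].CCC[C@@H](C)[CH:4]=[O:7]>>[BH2:9][NH2:8].CCC[C@@H](C)[CH2:4][OH:7]`

Taken from left to right as drawn, the one reaction is a transfer of two hydrogens from an amine borane to a carbonyl group and so is the other.

The single change between the two structures is one group: the 4-bromophenyl member carries a 4-bromophenyl group where the propyl member carries a propyl group. On the left-hand side of each reaction stand two molecules, the amine borane, with B9 joined to N8, and an aldehyde, whose carbonyl group is made up of C4 and O7. On the right-hand side stand an alcohol and a molecule in which B9 and N8 each carry two hydrogens. For both reactions, H9-C4 and H8-O7 are new bonds on the right-hand side, while H8-N8 and B9-H9 are lost. C4-O7 drops to a single bond. The formal charges that B9 and N8 bear on the left-hand side are absent on the right-hand side. The changed group is attached to the carbon next to C4, on both sides of each reaction. It stands on no atom whose bonds change; it sits further off from O7, and N8 and B9 belong to another molecule on both sides.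

Two reaction energies within 1.0 kcal/mol of each other are too close to call; otherwise the more negative one is named as the lower; structures are not part of the comparison: reactants and products are the gas-phase ones in both media; only the medium changes; the reaction energies stay electronic and at B3LYP-D3(BJ)/def2-SVP; a reaction energy is, for both members, the difference between the separate, relaxed molecules of the two sides, left-hand side subtracted from right-hand side.

In the gas phase, -22.6 kcal/mol is computed as the reaction energy of the 4-bromophenyl member, -21.1 kcal/mol as that of the propyl member, so that the 4-bromophenyl member lies 1.5 kcal/mol lower.

The 4-bromophenyl member's reaction energy in a conductor-like polarizable continuum model of toluene amounts to -16.4 kcal/mol, the propyl member's to -15.2 kcal/mol; the two differ by 1.2 kcal/mol, with the 4-bromophenyl member the lower.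

Run the propyl member's reaction forwards and the 4-bromophenyl member's backwards, on paper: the energy of that exchange is the propyl member's reaction energy less the 4-bromophenyl member's.

As the medium changes, the 4-bromophenyl member's reaction energy shifts by +6.2 kcal/mol, the propyl member's by +5.9 kcal/mol: the difference goes from +1.5 kcal/mol to +1.2 kcal/mol, a change of 0.3 kcal/mol.

The count for this class covers 271 pairs built from 249 reactions: one reaction energy shifts by 5.8 kcal/mol and a pair's difference by 0.4 kcal/mol (median sizes); in eight pairs out of ten the difference changes by 0.7 kcal/mol at most; for the 198 pairs that can be ranked in the gas phase, the ranking in the conductor-like model of toluene is the same in 190, reversed in none and too close to call in 8; this pair is part of that count.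

If the pair is a new one of this class, no correction is applied: the difference in the gas phase is taken over in the conductor-like model of toluene, and eight times out of ten that misses by 0.7 kcal/mol or less; the lower member stays the lower in 190 of 198 pairs that can be ranked; single reaction energies are shifted at least twice as much, 5.8 kcal/mol against 0.4 kcal/mol in the median; what is measured is the change of medium, not the error of the continuum model.

Held against that rule, this pair's difference changes by 0.3 kcal/mol, within the rule's 0.7 kcal/mol; in the gas phase as in the conductor-like model of toluene, the lower reaction energy belongs to the 4-bromophenyl member.

How often such an estimate holds was counted on some computed cases of the class; for further cases it may hold less often.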